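`[Pd+:6](<-[OH:4][B-:1](O)(O)[c:2]1ccc(cc1)F)(<-[P:3](c1c(-c2ccccc2)cccc1)(C(C)(C)C)C(C)(C)C)[c:5]1c(CN2CCN/C2=C\[N+](=O)[O-])cccn1`

You can start with what stays in place on both sides of the step: Pd6 keeps P3 and C5, and the pyridine ring at C5 keeps its methylene arm to an imidazolidine ring bearing a nitromethylidene group. Here is the step: `[Pd+:6](<-[OH:4][B-:1](O)(O)[c:2]1ccc(cc1)F)(<-[P:3](c1c(-c2ccccc2)cccc1)(C(C)(C)C)C(C)(C)C)[c:5]1c(CN2CCN/C2=C\[N+](=O)[O-])cccn1>>[Pd:6](<-[P:3](c1ccccc1-c1ccccc1)(C(C)(C)C)C(C)(C)C)([c:2]1ccc(F)cc1)([c:5]1ncccc1CN1/C(NCC1)=C/[N+]([O-])=O)<-[OH:4][B:1](O)O`. What takes place in it? What happens here is the transmetalation of an aryl boronate to palladium. The phosphine is biphenylyl di-tert-butylphosphine, bound through P3. Both geometries and energies stem from OrbMol v2, which is a neural network potential. Now look at boron: B1 carries a negative charge, two hydroxyl groups, O4 on Pd6, and the fluorophenyl ring through C2, while Pd6 carries a positive charge. Where does that ring stand? At the start C2 is bound to B1 and already reaches the fourth site on Pd6.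

The forecaster read the start as a zwitterion and judged that the aryl group had only to slide across the ring of Pd6, O4, B1 and C2. The fluorine para to C2 was taken to weaken the ipso carbon a little, yet the forecaster reasoned that an electrophilic metal and an electron-rich borate promised a low barrier, with the tert-butyl groups and the strong donor P3 adding part of the cost. As boron went from tetrahedral to trigonal, the forecaster pictured the charges cancelling, and counted that as a large gas-phase driving force alongside the new metal-aryl bond. Against that gain the forecaster set a crowded product and the weak hold on neutral boric acid through O4, opposite the strong donor C5. The forecaster therefore pictured an exothermic, early-to-middle transfer, with C2 bridging both centres, its bond to palladium contracted but still long and its bond to boron stretched.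

Now the calculation. C2 leaves B1 for Pd6. Gas-phase electronic energy is meant, measured from the starting form. The transfer crosses a 9.3 kcal/mol barrier. The barrier comes from a single initial conformer. For the barrier the forecast stood at 10.0 kcal/mol, 0.7 kcal/mol too high. The end lies 14.6 kcal/mol below the start, which leaves a return barrier of 23.9 kcal/mol. For the end minus the start the guess came to -18.0 kcal/mol, 3.4 kcal/mol too low. The potential was fitted to ωB97M-V/def2-TZVPD.

What does the saddle point look like? At the saddle point C2 stands opposite P3, and O4 opposite C5. Pd6-C2 passes from 2.42 Å through 2.16 Å at the transition state to 2.02 Å. For the forming bond at the transition state the forecast was 2.27 Å, 0.11 Å too long. At the start C2-B1 is 1.65 Å, at the saddle point 1.97 Å. The guess of 1.87 Å for the breaking bond at the saddle point ended up 0.10 Å too short. And boron? B1-O4 passes from 1.55 Å at the start to 1.48 Å at the transition state and to 1.39 Å at the end. The sum of the three oxygen-boron-oxygen angles at B1 moves from 330° through 340° in the transition structure to 360°. What of the other bonds to the metal? Pd6-O4 is 2.15 Å at the start and 2.15 Å at the transition state. Pd6-C5 passes from 1.97 Å through 1.98 Å at the transition state to 1.98 Å. No further arrangement of the groups round palladium was computed.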